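I make rings for a living, so I start with the drawing: `[CH:8]#[N+:7][S-:6].CCC[C:2]1=[CH:1]CCC1>>CCC[C@:2]12CCC[C@H:1]1[CH:8]=[N:7][S:6]2`. On the left, C8 carries one hydrogen and a triple bond to N7. N7 bears the formal plus charge, and S6, bound to N7 alone, bears the formal minus. The other partner is an alkene held in a five-membered carbon ring. Of its two alkene carbons, C2 carries the propyl chain and C1 carries one hydrogen.

As drawn, from left to right, this step is a 1,3-dipolar cycloaddition of a nitrile sulfide to an alkene.

Two bonds form, C8-C1 and S6-C2. The carbon end of the nitrile sulfide goes to the ring carbon with the hydrogen, and the sulfur end goes to the ring carbon with the propyl chain. C1-C2 drops to a single bond. C8-N7 is drawn triple on the left and double on the right. S6 stays bound to N7, and C8 keeps its hydrogen. The product has lost both formal charges and holds a second five-membered ring, which shares one edge with the old ring. C2 ends up with four neighbours other than hydrogen: S6, C1, the chain and a ring carbon. C1 keeps its hydrogen.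

The drawing tells me what joins what. It leaves open how high the climb is and where on the path the top lies. Two notes on how the numbers are counted: unless something else is named, an energy here is an electronic energy at B3LYP-D3(BJ)/def2-SVP in the gas phase, and a barrier is counted from the complex of the two partners. Also, bond orders are Wiberg bond orders in the IAO basis and charges are IAO charges.

Now watch the distances C8-C1 and S6-C2. In the calculation, 1% into the stretch of the path in which the bonds change, the electronic energy at B3LYP-D3(BJ)/def2-SVP in the gas phase stands at 6.4 kcal/mol above the complex of the two partners; C8-C1 is 2.60 Å long (bond order 0.06), S6-C2 is 3.15 Å long (0.05).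

Where does the transition state lie? The transition state lies at 23% of the stretch of the path in which the bonds change.

How high is it? The climb comes out as a barrier of 10.4 kcal/mol in electronic energy above the complex of the two partners at B3LYP-D3(BJ)/def2-SVP in the gas phase. Beside it stands a barrier of 14.4 kcal/mol in electronic energy above the complex of the two partners at ωB97M-V/def2-TZVP//B3LYP-D3(BJ)/def2-SVP in the gas phase.

How far have the two forming bonds come there? The two forming bonds have made 24% of their change in bond order at the transition state, on average: by that measure (under 40% early, over 60% late) it is early; where it lies on the way, in per cent of the stretch, is another measure. The path runs in one stage.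

Now look again at C8-C1 and S6-C2. The calculation has it that 97% into the stretch of the path in which the bonds change, the electronic energy at B3LYP-D3(BJ)/def2-SVP in the gas phase stands at 31.0 kcal/mol below the complex of the two partners; C8-C1 is 1.52 Å long (bond order 0.98), S6-C2 is 2.16 Å long (0.83). At 97% of that stretch the path is not yet at its end: the energy there lies 9.4 kcal/mol above the minimum at the product end of the path. The step has a reaction energy in electronic energy between the minima at the two ends of the path at B3LYP-D3(BJ)/def2-SVP in the gas phase that comes to -40.4 kcal/mol. B3LYP-D3(BJ)/def2-SVP puts this step's reaction energy too high: on the same geometries ωB97M-V/def2-TZVP gives -48.2 kcal/mol.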